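The problem as set: take the step `[H]/N=[C:9]1\O[CH:2]=[C:5](N)[CH2:3]1>>[H]/N=[C:9]1\O[CH:2]1[C:5](N)=[CH2:3]`, in which one molecule gives one molecule. How high is the barrier, and how long are C9-C2 and C3-C9 at the transition state? The convention for the answer: the level is B3LYP-D3/TZVP in the gas phase and the energies are given in electronic energy, unless something else is named; a barrier is counted from the reactant as the data set optimised it on its own. The energies are the RGD1 data set's own, at B3LYP-D3/TZVP; the set assigned the saddle point to this reaction with a trained classifier and reports no path followed from it at a DFT level; bond orders and charges are ours, at B3LYP-D3(BJ)/def2-SVP on the data set's geometries.

I read the structures. The reactant is a ring of five atoms: C9, the ring oxygen, C2, C5 and C3. C9 bears the imino group outside the ring. C5 bears the amino group. C2 and C5 share the drawn double bond, and C3 is a methylene group between C5 and C9.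

Now the product. C9, the oxygen and C2 make a ring of three atoms. C5 hangs on C2 and keeps its amino group. C3 is now a terminal methylene group.

I list the changes and commit. C9-C2 forms. C3-C9 breaks. C3-C5 rises to a double bond. C5-C2 drops to a single bond. The reacting atoms are C9, C2, C5 and C3, so the transition state holds a ring of four atoms. In the reactant C9 is bonded to C3, and in the product it is bonded to C2.

What would one guess from the drawings alone? The forecaster reasoned that a small ring with an imino group outside it should make the product costly, so the barrier should be high. It reasoned that the amino group and the heteroatoms on C9 could take up some charge separation, so the barrier should not be extreme. The forecaster pictured the migrating carbon held at long distances from both of its partners. It expected the old bond to be largely broken and the new bond to be clearly incomplete.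

I take the energies one by one. For the climb the calculation gives a 78.2 kcal/mol barrier in electronic energy at B3LYP-D3/TZVP in the gas phase (above the reactant as the data set optimised it on its own). On the barrier: the blind forecast of 55.0 kcal/mol for the barrier in electronic energy at B3LYP-D3/TZVP in the gas phase (above the reactant as the data set optimised it on its own) came out 23.2 kcal/mol too low. For the balance between the two sides the calculation gives a reaction energy of 24.0 kcal/mol in electronic energy at B3LYP-D3/TZVP in the gas phase (between the molecules of the two sides, each as the data set optimised it on its own). For the way back it gives a reverse barrier of 54.2 kcal/mol in electronic energy at B3LYP-D3/TZVP in the gas phase (above the product as the data set optimised it on its own).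

Next question: how long are the two bonds at the saddle point? The calculated geometry has C9-C2 at 1.72 Å and C3-C9 at 2.08 Å at the transition state. On the new bond: the forecast of 2.05 Å for C9-C2 came out 0.33 Å too long. On the old bond: the forecast of 2.15 Å for C3-C9 came out 0.07 Å too long, which counts as a hit.

How far has each bond come? I need a yardstick, and here it is: bond orders are Wiberg bond orders in the IAO basis and charges are IAO charges, at B3LYP-D3(BJ)/def2-SVP on the data set's geometries. The calculation gives a bond order of 0.57 for C9-C2 at the transition state and a bond order of 0.42 for C3-C9. As shares of the change: C9-C2 stands at 58% of its change in bond order, and C3-C9 stands at 57% of its change in bond order. On which is further along: C9-C2 and C3-C9 are about equally far along at the transition state. On the position: the saddle point is central.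

What of the three-carbon unit? The calculation gives a bond order of 1.33 for C3-C5 at the transition state and a bond order of 1.27 for C5-C2.

Where does the charge sit? The calculation gives a charge of 0.36 e on C9 and a charge of -0.37 e on C3.

Answer: a barrier of 78.2 kcal/mol in electronic energy at B3LYP-D3/TZVP in the gas phase (above the reactant as the data set optimised it on its own); C9-C2 at 1.72 Å and C3-C9 at 2.08 Å at the transition state.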